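`CO[C:1](C)=[C:4]=O.FC(F)(F)[CH:7]=[O:3]>>CO[C@@:1]1(C)[C:4](=O)[O:3][C@@H:7]1C(F)(F)F`

`CO[C:1](C)=[C:4]=O.C[CH:7]=[O:3]>>CO[C@@:1]1(C)[C:4](=O)[O:3][C@@H:7]1C`

As drawn, from left to right, either reaction is a [2+2] cycloaddition of a ketene with a carbonyl compound to a beta-lactone.

The single change between the two structures is the group on C7: the trifluoromethyl member carries a trifluoromethyl group there, the methyl member a methyl group. C7 is the carbonyl carbon of the aldehyde and one of the reacting atoms; it gains a bond, and the changed group sits directly on it. That aldehyde is trifluoroacetaldehyde in the trifluoromethyl member and acetaldehyde in the methyl member, with a hydrogen on C7 and a double bond from C7 to O3 in each. The partner in both reactions is methoxy(methyl)ketene: C1 carries a methoxy group and a methyl group and is doubly bonded to C4, which is also doubly bonded to its own oxygen. Two bonds form, C1-C7 and C4-O3. As drawn, C1-C4 drops to a single bond, and C7-O3 drops to a single bond; each remains in the product as a ring bond. Each product is a beta-lactone, whose four-membered ring holds three carbons and one oxygen. Around that ring lie C1, C4, O3 and C7 in turn. C4 is the lactone carbonyl carbon, C1 retains its methoxy and methyl groups, and C7 bears a hydrogen and the group that was changed.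

A barrier means, for both members, the height above the separated molecules; a gap is called only where it is larger than 1.0 kcal/mol; the geometries come from B3LYP-D3(BJ)/def2-SVP for both levels; every barrier below is an electronic energy in the gas phase. The trifluoromethyl member comes to a barrier of 14.3 kcal/mol at M06-2X/def2-TZVP, the methyl member to one of 17.0 kcal/mol; between the two lies a gap of 2.7 kcal/mol, the trifluoromethyl member being the lower. At ωB97M-V/def2-TZVP the barrier is 13.0 kcal/mol for the trifluoromethyl member and 16.2 kcal/mol for the methyl member; the gap is 3.2 kcal/mol, and the lower barrier is the trifluoromethyl member's. Set against M06-2X/def2-TZVP, ωB97M-V/def2-TZVP moves the trifluoromethyl member's barrier by -1.3 kcal/mol and the methyl member's by -0.8 kcal/mol; the gap between the two, counted as the methyl member's barrier less the trifluoromethyl member's, changes from +2.7 kcal/mol to +3.2 kcal/mol, by 0.5 kcal/mol. For the 461 pairs counted in this class, which 357 reactions make up, a single barrier moves by a median of 1.0 kcal/mol, the gap of a pair by a median of 0.2 kcal/mol, signs left aside; eight of ten gaps keep within 0.6 kcal/mol; of the 335 pairs whose gap is called at M06-2X/def2-TZVP, the order is kept at ωB97M-V/def2-TZVP by 322, turned round by none and too close to call for 13; this pair is one of those counted. Should a further pair of this class come up, what the gap is at M06-2X/def2-TZVP serves as the estimate at ωB97M-V/def2-TZVP, and 0.6 kcal/mol is what eight of ten keep within; the barriers themselves move at least twice as far: 1.0 kcal/mol in the median against 0.2 kcal/mol; these numbers are on the change of level alone, not on how true either level is. This pair's gap moves by 0.5 kcal/mol, within the 0.6 kcal/mol that eight of ten keep; and the order stands: the lower barrier is the trifluoromethyl member's at M06-2X/def2-TZVP and at ωB97M-V/def2-TZVP.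

How often such an estimate holds was counted on some computed cases of the class; for further cases it may hold less often.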